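A: On seeing `[H]/N=[C:8]1\CN(N)[CH:7]1/[CH:9]=[N:5]/[H]` go to `[H]/N=[C:8]1\CN(N)[CH:7]=[CH:9][NH:5]1`, the forecaster thought of a ring expansion, a four-membered ring that would open into a six-membered one. As drawn, N5 sits on C9, and C9 hangs on the ring carbon C7. N5-C8 forms and C8-C7 breaks, so C8 passes from C7 to N5.

B: How did it argue toward a barrier?

A: The forecaster reasoned that the imine nitrogen on C8 could take up electron density as N5 approaches. It mistakenly thought that the ring nitrogen would support positive character at C8 while the old bond lengthens, but that nitrogen is bonded to C7, not to C8. The forecaster judged that cutting a carbon-carbon bond along an awkward path should still cost something, and it expected the cost to stay below that of an unassisted cleavage.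

B: And the geometry at the saddle point?

A: The forecaster pictured the breaking bond as stretched beyond a normal single bond but not severed. It expected the forming bond to be the longer of the two, since nitrogen would approach before the carbon bond is gone. The forecaster assumed that the reorganisation of the ring would weigh more than the release of energy, and it guessed a central transition state.

B: Then to the optimised structures. What kind of saddle point is it?

A: The reacting atoms form a ring of four atoms there, and the mode that crosses it has a single imaginary frequency of 761i cm-1. Along the path, the path has a single stage.

B: Start with the new bond.

A: The saddle-point geometry has N5-C8 measuring 1.86 Å at the transition state, on the way to N5-C8 measuring 1.37 Å at the product end of the path. On that distance, the blind forecast of 2.10 Å for N5-C8 at the transition state was 0.24 Å too long.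

B: The old bond?

A: It starts as C8-C7 measuring 1.53 Å at the reactant end of the path, and the saddle point shows C8-C7 measuring 2.04 Å at the transition state. The forecast of 2.05 Å for C8-C7 was 0.01 Å too long, which counts as a hit.

B: How far have the bond orders come? State the convention.

A: Throughout, charges are IAO charges and bond orders are Wiberg bond orders in the IAO basis, at B3LYP-D3(BJ)/def2-SVP. By that count, N5-C8 has covered 42% of the way to its product bond order at the transition state, and C8-C7 has covered 51% of the way to its product bond order. The calculation also finds that on average the two forming and breaking bonds stand at 46% of their change in bond order, with a synchronicity of 0.90 at the transition state. As for where the saddle point lies, the blind forecast that the transition state would be central holds: the saddle point is central.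

B: Do the flanking bonds take part?

A: The analysis shows C7-C9 with a bond order of 1.14 at the transition state and N5-C9 with a bond order of 1.75.

B: Now the energies, with their convention.

A: Here energies are given in electronic energy at ωB97M-V/def2-TZVP//B3LYP-D3(BJ)/def2-SVP in the gas phase, unless something else is named, and a barrier is counted from the minimum at the reactant end of the path. The two ends of the path are separated by a reaction energy of -29.9 kcal/mol in electronic energy between the minima at the two ends of the path at ωB97M-V/def2-TZVP//B3LYP-D3(BJ)/def2-SVP in the gas phase.

B: And the height of the saddle point?

A: The geometry level itself yields a barrier of 62.2 kcal/mol in electronic energy above the minimum at the reactant end of the path at B3LYP-D3(BJ)/def2-SVP in the gas phase. The reference functional puts the climb at a barrier of 66.4 kcal/mol in electronic energy above the minimum at the reactant end of the path at ωB97M-V/def2-TZVP//B3LYP-D3(BJ)/def2-SVP in the gas phase. Against that figure, the blind forecast of 31.0 kcal/mol for the barrier in electronic energy above the minimum at the reactant end of the path at ωB97M-V/def2-TZVP//B3LYP-D3(BJ)/def2-SVP in the gas phase was 35.4 kcal/mol too low.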